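Let us put on the board what the forecaster could see, and what it could not. It had the two drawn molecules, the list of bonds that change, and the method; it had no energy, no length and no bond order from the calculation. The reaction is `N[C:1](N)=[NH:5].C[CH:6](C)[CH3:7]>>C[C:6](C)=[CH2:7].N[CH:1](N)[NH2:5]`. To fix the names, partner A is `C[CH:6](C)[CH3:7]`, which bears H7, C6, C7 and H6, and partner B is `[NH:5]=[C:1](N)N`, which bears C1 and N5.

Reading the drawing is free for everybody. C1-H7 forms and N5-H6 forms. H7-C7 breaks and H6-C6 breaks. C6-C7 rises to a double bond, and C1-N5 drops to a single bond. The reacting atoms C1, N5, H6, C6, C7 and H7 close a ring of six atoms at the transition state. One hydrogen comes off a methyl group, the other off the carbon that bears three methyl groups.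

Now the forecaster's argument. The forecaster reasoned that the two amino nitrogen lone pairs around C1 stabilise the carbon-nitrogen double bond by delocalisation. It reasoned that saturating C1 would destroy this stabilisation, so the product side should lie clearly above the reactants. The forecaster thought that breaking two strong bonds from carbon to hydrogen would be costly, one of them on an unactivated methyl group. It argued that the overlap in the cyclic array would be poor, and that both hydrogens would have to be in flight at once. On these two counts the forecaster expected a very high barrier. For the geometry, the forecaster inferred from the endothermic balance that the transition state should be late. It pictured both hydrogens past their midpoints, and it expected the forming C1-H7 bond to be somewhat shorter than the breaking H7-C7 bond.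

We turn to the optimised saddle point, and we begin with the hydrogen that travels from the methyl carbon to C1. On the forming side the structure has C1-H7 at 1.46 Å at the transition state. The forecast of 1.40 Å for C1-H7 is 0.06 Å shorter than the calculated value and counts as a hit. On the side that this hydrogen leaves, we start from H7-C7 at 1.10 Å at the reactant end of the path, and the saddle point shows H7-C7 at 1.29 Å at the transition state. About this breaking bond, the forecast of 1.45 Å for H7-C7 is 0.16 Å longer than the calculated value. The guess that H7 would be past its midpoint, with C1-H7 shorter than H7-C7, does not hold.

The other hydrogen, H6, sits with N5-H6 at 1.15 Å and H6-C6 at 1.55 Å. The vibration that carries the system over the top has a single imaginary frequency of 1242i cm-1.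

Next we ask what the climb costs. A convention before the number: energies are given in electronic energy at ωB97M-V/def2-TZVP//B3LYP-D3(BJ)/def2-SVP in the gas phase, unless something else is named, and a barrier is counted from the separated molecules. The reaction itself comes with a 21.3 kcal/mol reaction energy in electronic energy between the separate, relaxed molecules of the two sides at ωB97M-V/def2-TZVP//B3LYP-D3(BJ)/def2-SVP in the gas phase. For the top of the path the calculation finds a 69.4 kcal/mol barrier in electronic energy above the separated molecules at ωB97M-V/def2-TZVP//B3LYP-D3(BJ)/def2-SVP in the gas phase. The blind forecast of 62.0 kcal/mol for the barrier in electronic energy above the separated molecules at ωB97M-V/def2-TZVP//B3LYP-D3(BJ)/def2-SVP in the gas phase lies 7.4 kcal/mol under the calculated value.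

What remains is how far each bond has come at the saddle point. For that we need one more convention: charges are IAO charges and bond orders are Wiberg bond orders in the IAO basis, at B3LYP-D3(BJ)/def2-SVP. For the hydrogen H7, C1-H7 stands at 40% of its change in bond order at the transition state, and H7-C7 stands at 40% of its change in bond order. For the hydrogen H6, N5-H6 stands at 69% of its change in bond order, and H6-C6 stands at 71% of its change in bond order. Between the two transfers, at the transition state, N5-H6 is further along than C1-H7, and at the transition state, H6-C6 is further along than H7-C7. Over the whole set, on average the four forming and breaking bonds stand at 55% of their change in bond order at the transition state. As to where the saddle point stands along the path, the blind forecast that the transition state would be late does not hold: this is a central transition state.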